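`O=c1o[cH:9][cH:2][cH:5][c:6]1F.C[Si](C)(C)[C:3]#[CH:7]`

Start with the bonds, class. Two new bonds have to be made: C6-C7 forms and C9-C3 forms. No bond of the list is broken outright. Look at the pyranone `O=c1o[cH:9][cH:2][cH:5][c:6]1F`. C9 is the ring carbon next to the ring oxygen, C6 is the ring carbon that bears fluorine and stands next to the carbonyl carbon, and C2 and C5 lie between them. The alkyne is `C[Si](C)(C)[C:3]#[CH:7]`, with the trimethylsilyl group on C3 and a hydrogen on C7.

What happens to the bonds in between? C6-C5 drops to a single bond, C2-C9 drops to a single bond, and C5-C2 rises to a double bond. The triple bond C7-C3 is drawn as a double bond in the product. You end with the bicycle `C[Si](C)(C)[C:3]1=[CH:7][C@:6]2(F)C(=O)O[C@H:9]1[CH:2]=[CH:5]2`, in which the lactone bridge still joins C6 and C9, the silyl group stands on C3 next to C9, and C7 is bonded to the fluorine-bearing C6.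

Where do the structures come from? The saddle point and the minima on both sides were optimised at B3LYP-D3(BJ)/def2-SVP, and every other level here is a single point on those geometries. You need a convention before any energy appears: energies are given in electronic energy at B3LYP-D3(BJ)/def2-SVP in the gas phase, unless something else is named, and a barrier is counted from the separated molecules.

Now ask yourself two things. How far does the barrier of this one step differ when you change the level? And in which direction does each change go?

Take the shifts in turn. Set against B3LYP-D3(BJ)/def2-SVP, M06-2X/def2-TZVP//B3LYP-D3(BJ)/def2-SVP raises the barrier, counted from the separated molecules, by 4.8 kcal/mol, both in electronic energy in the gas phase. Next in line are two levels that share a name and differ in basis set. Set against B3LYP-D3(BJ)/def2-SVP, ωB97X-D/def2-SVP//B3LYP-D3(BJ)/def2-SVP raises the barrier, counted from the separated molecules, by 3.7 kcal/mol, both in electronic energy in the gas phase. Then the other one: set against B3LYP-D3(BJ)/def2-SVP, ωB97X-D/6-311+G(d,p)//B3LYP-D3(BJ)/def2-SVP raises the barrier, counted from the separated molecules, by 5.7 kcal/mol, both in electronic energy in the gas phase.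

How high are the barriers themselves? For the geometry's own level the calculation finds a barrier in electronic energy above the separated molecules at B3LYP-D3(BJ)/def2-SVP in the gas phase that comes to 14.9 kcal/mol. The single point that comes next has a barrier in electronic energy above the separated molecules at M06-2X/def2-TZVP//B3LYP-D3(BJ)/def2-SVP in the gas phase that comes to 19.7 kcal/mol. After it you meet a barrier in electronic energy above the separated molecules at ωB97X-D/def2-SVP//B3LYP-D3(BJ)/def2-SVP in the gas phase that comes to 18.6 kcal/mol. The last entry for this saddle point is a barrier in electronic energy above the separated molecules at ωB97X-D/6-311+G(d,p)//B3LYP-D3(BJ)/def2-SVP in the gas phase that comes to 20.7 kcal/mol.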